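The forecaster thought at once of a double hydrogen transfer inside one molecule. The starting aldehyde `O=CCCC1CC1` carries a cyclopropane ring at the end of a short chain, and the product `OCCCC1=CC1` is an alcohol with a double bond inside the three-membered ring. With the reacting atoms marked, the change reads `C(C[CH:6]1C[CH2:7]1)[CH:5]=[O:9]>>C(C[C:6]1=[CH:7]C1)[CH2:5][OH:9]`.

What has to happen can be read off the drawing. C6-H6 breaks and C5-H6 forms, so H6 passes from the ring carbon that bears the chain to the aldehyde carbon. C7-H7 breaks and O9-H7 forms, so H7 passes from the neighbouring ring carbon to the oxygen. C6-C7 rises to a double bond, and O9-C5 drops to a single bond. The reacting atoms H6, C6, C7, H7, O9 and C5 close a ring of six at the transition state.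

The forecaster reasoned that the step would cost a great deal of energy. It argued that two firm bonds from carbon to hydrogen have to be given up, and that a double bond in a three-membered ring would be a costly thing to build. It thought that the two new bonds to hydrogen would not pay this back. The forecaster held that the chain of two methylene groups would make it awkward for both hydrogens to reach their targets in one geometry, and that this should push the saddle point up further. It also expected no help from substituents at C6 or C7. On all this the forecaster expected a very high barrier.

From the same reasoning the forecaster inferred the look of the transition state. Since it judged the product to lie high above the starting material, it expected a late saddle point that would look like the product. The new bond from H6 to the aldehyde carbon should then already be fairly short, and the old bond from H6 to the ring carbon should be stretched a good way.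

Now to the geometry that the calculation finds. The bonds start from C6-H6 at 1.10 Å at the reactant end of the path and C7-H7 at 1.09 Å. At the saddle point the calculation gives lengths of 1.29 Å for C5-H6 and 1.18 Å for O9-H7 and 1.40 Å for C6-H6 and 1.45 Å for C7-H7 at the transition state. The path ends with C5-H6 at 1.11 Å at the product end of the path and O9-H7 at 0.97 Å. The saddle point has a single imaginary frequency of 1630i cm-1, and the path runs in one stage.

How far has each bond gone at that point? For this question, the bond orders are of Wiberg's kind, in the IAO basis and the charges are IAO charges, at B3LYP-D3(BJ)/def2-SVP. The calculation gives C5-H6 with a bond order of 0.54 at the transition state and O9-H7 with a bond order of 0.50. For the two bonds being given up it gives C6-H6 with a bond order of 0.38 and C7-H7 with a bond order of 0.39. The two bonds of the frame show C6-C7 with a bond order of 1.30 and O9-C5 with a bond order of 1.26. By the calculation, the four forming and breaking bonds have made 59% of their change in bond order on average, and it finds a synchronicity of 0.99 at the transition state.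

The two hydrogens can also be told apart by their charges. The calculation puts 0.13 e on H6 at the reactant end of the path and 0.14 e on H7. At the saddle point it puts 0.12 e on H6 at the transition state and 0.25 e on H7.

Then the energy. Here barriers are counted from the minimum at the reactant end of the path; unless something else is named they are given in electronic energy, in the gas phase, at ωB97M-V/def2-TZVP//B3LYP-D3(BJ)/def2-SVP. The calculation gives a barrier of 85.2 kcal/mol in electronic energy above the minimum at the reactant end of the path at ωB97M-V/def2-TZVP//B3LYP-D3(BJ)/def2-SVP in the gas phase. For the whole step it gives a reaction energy of 35.6 kcal/mol in electronic energy between the minima at the two ends of the path at ωB97M-V/def2-TZVP//B3LYP-D3(BJ)/def2-SVP in the gas phase. A check with the other methods: on this one geometry the barrier in electronic energy above the minimum at the reactant end of the path in the gas phase comes to 80.9 kcal/mol at B3LYP-D3(BJ)/def2-SVP, 84.9 kcal/mol at M06-2X/def2-TZVP and 85.2 kcal/mol at ωB97M-V/def2-TZVP.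

That leaves the guesses, one by one. On the height of the climb, the blind forecast of 70.0 kcal/mol for the barrier in electronic energy above the minimum at the reactant end of the path at ωB97M-V/def2-TZVP//B3LYP-D3(BJ)/def2-SVP in the gas phase came out 15.2 kcal/mol too low. On the bond that H6 makes, the blind forecast of 1.35 Å for C5-H6 at the transition state came out 0.06 Å too long, which counts as a hit. On the bond that H6 leaves, the forecast of 1.45 Å for C6-H6 came out 0.05 Å too long, which counts as a hit. On where the saddle point lies along the path, the blind forecast that the transition state would be late does not hold: the saddle point is central.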